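A: The forecaster had the drawn structures, the bonds that change, the level, the medium and the question asked. It had no number from the calculation: no energy, no distance, no bond order. The drawing it worked from is `CC(=O)N(C)c1cc(C)[n:2][c:5]([N:7]=[N+:9]=[N-:1])c1>>CC(=O)N(C)c1cc(C)[n:2]2[c:5](c1)[n:7][n:9][n:1]2`.

B: What can be read off that drawing?

A: On the left stands a six-membered ring holding one nitrogen, N2. A methyl group sits on the ring carbon next to N2, and C5 is the ring carbon on the other side of N2. C5 carries the azide chain, with N7 attached to the ring, N9 in the middle and N1 at the free end. The ring carbon opposite N2 carries a nitrogen with one methyl group and one acetyl group. On the right, a five-membered ring is fused to the six-membered one. The new bond is N2-N1.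

B: Give the step its name.

A: The step drawn here, read from left to right, is an azide-tetrazole ring closure.

B: How did the forecaster reason toward a barrier?

A: The forecaster pictured the lone pair of N2 swinging onto N1 while the chain bent back over the ring. It expected the cost to come from bending the chain, from pyramidalising N1 (a mistake, as N1 has at most two neighbours and so cannot be pyramidal) and from partly decoupling N2 from the ring. The forecaster thought that the methyl group would make N2 a better donor and ease the closure. It derived its figure for the barrier from these costs.

B: And the look of the transition state?

A: The forecaster pictured the new bond with clear overlap, though still beyond its final length. It reasoned that bond formation and bending would each be partly developed, and it judged the transition state central.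

B: Start with the geometry, then. What does the saddle point look like?

A: The calculation locates it with a single imaginary frequency of 265i cm-1, and the path runs in one stage. The optimised structure has an N2-N1 distance of 2.00 Å at the transition state. The forecast of 2.05 Å for N2-N1 was 0.05 Å too long, which counts as a hit. On the other side of the saddle comes an N2-N1 distance of 1.36 Å at the product end of the path.

B: How far have the bonds come at the saddle point?

A: First the terms: the charges are IAO charges and the bond orders are of Wiberg's kind, in the IAO basis, at B3LYP-D3(BJ)/def2-SVP. The structure carries an N2-N1 bond order of 0.44 at the transition state, along with a C5-N7 bond order of 1.17 and an N9-N1 bond order of 2.09. N2-N1 has made 36% of its change in bond order. The blind forecast that the transition state would be central does not hold: the saddle point is early.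

B: What do the two atoms of the new bond carry?

A: The calculation starts from N2 with a charge of -0.34 e at the reactant end of the path and arrives at N2 with a charge of -0.21 e at the transition state. Its partner goes from N1 with a charge of -0.13 e at the reactant end of the path to N1 with a charge of -0.08 e at the transition state.

B: On to the energies. What is the setting?

A: Unless I name another, it is this: the setting, unless another is named: free energy (harmonic, 1 atm), ωB97M-V/def2-TZVP//B3LYP-D3(BJ)/def2-SVP, the gas phase, with a barrier measured from the minimum at the reactant end of the path. For the step as a whole, the calculation gives a -2.7 kcal/mol reaction energy at ωB97M-V/def2-TZVP//B3LYP-D3(BJ)/def2-SVP in the gas phase, in free energy (harmonic, 1 atm), between the minima at the two ends of the path.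

B: What does a continuum medium do to the climb?

A: Going from the gas phase to a conductor-like polarizable continuum model of toluene at B3LYP-D3(BJ)/def2-SVP, in electronic energy, moves the barrier, counted from the reactant at its lowest located minimum, by 0.7 kcal/mol: the two values count as about the same. Going from the gas phase to the SMD (solvation model based on density) continuum model of acetonitrile at B3LYP-D3(BJ)/def2-SVP, in electronic energy, lowers the barrier, counted from the reactant at its lowest located minimum, by 2.3 kcal/mol.

B: And the barrier itself, across the functionals?

A: With the saddle point and the minima on both sides kept as optimised at B3LYP-D3(BJ)/def2-SVP, the barrier in free energy (harmonic, 1 atm) above the minimum at the reactant end of the path in the gas phase comes to 20.3 kcal/mol at B3LYP-D3(BJ)/def2-SVP, 22.5 kcal/mol at M06-2X/6-311+G(d,p), 20.0 kcal/mol at PBE0-D3(BJ)/def2-TZVP, 20.9 kcal/mol at ωB97X-D/6-311+G(d,p) and 20.1 kcal/mol at ωB97M-V/def2-TZVP. The blind forecast of 22.0 kcal/mol for the barrier in free energy (harmonic, 1 atm) above the minimum at the reactant end of the path at ωB97M-V/def2-TZVP//B3LYP-D3(BJ)/def2-SVP in the gas phase was 1.9 kcal/mol too high, which counts as a hit.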